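What could the forecaster see? It could see the drawn structures and the bonds that change, and it could see no number of the calculation.

The reaction as drawn is `CCCc1ccc(-[c:1]2[n:9][s:8][c:7](=O)[o:3]2)o1>>CCCc1ccc([C:1]#[N+:9][S-:8])o1.O=[C:7]=[O:3]`. As drawn, from left to right, this step is a loss of carbon dioxide from a 1,3,4-oxathiazol-2-one to a nitrile sulfide.

What do the structures show? The heterocycle is a five-membered ring. Going round it, C1 is bonded to N9, N9 to S8, S8 to C7, C7 to O3 and O3 back to C1. C1 also carries a furan ring, and that furan ring bears a propyl group. C7 carries an exocyclic oxygen. Two bonds break, C1-O3 and S8-C7. On the product side C1 and N9 are drawn with a triple bond, with a positive formal charge on N9 and a negative one on S8. C7 leaves with O3 and its exocyclic oxygen as carbon dioxide.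

How high should the climb be? The forecaster reasoned that the ring would have some delocalization to lose. It expected the nitrile sulfide to be high in energy. It thought that the furyl group would ease the climb slightly by conjugation. The forecaster inferred a barrier from these points.

Which ring bond should stretch further? The forecaster reasoned that S8-C7 would be the longer and weaker of the two. It expected sulfur to tolerate developing charge well. It thought that C1-O3 would start short and that conjugation at C1 would stiffen it. The forecaster concluded that S8-C7 would be stretched considerably at the transition state, and it expected only a moderate lengthening of C1-O3.

What should the saddle point look like? The forecaster pictured the ring as partly intact there. It concluded that the transition state would be central.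

Now the energies. Energies are given in electronic energy at ωB97M-V/def2-TZVP//B3LYP-D3(BJ)/def2-SVP in the gas phase, unless something else is named, and a barrier is counted from the minimum at the reactant end of the path. The step comes with a 17.5 kcal/mol reaction energy in electronic energy between the minima at the two ends of the path at ωB97M-V/def2-TZVP//B3LYP-D3(BJ)/def2-SVP in the gas phase. The calculation gives a 42.1 kcal/mol barrier in electronic energy above the minimum at the reactant end of the path at ωB97M-V/def2-TZVP//B3LYP-D3(BJ)/def2-SVP in the gas phase. The blind forecast of 31.0 kcal/mol for the barrier in electronic energy above the minimum at the reactant end of the path at ωB97M-V/def2-TZVP//B3LYP-D3(BJ)/def2-SVP in the gas phase was 11.1 kcal/mol too low.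

How long are the two ring bonds at the saddle point? The optimised structures have C1-O3 measuring 1.37 Å at the reactant end of the path and C1-O3 measuring 2.04 Å at the transition state. The forecast of 1.85 Å for C1-O3 was 0.19 Å too short.

The calculation has S8-C7 measuring 1.79 Å at the reactant end of the path and S8-C7 measuring 2.17 Å at the transition state. The forecast of 2.40 Å for S8-C7 was 0.23 Å too long.

The last question concerns the bonding at the saddle point. By bond order is meant the Wiberg bond order in the IAO basis, by charge the IAO charge, at B3LYP-D3(BJ)/def2-SVP. The ring bonds that break show a C1-O3 bond order of 0.27 at the transition state and an S8-C7 bond order of 0.54. The bonds that stay in the fragments show a C1-N9 bond order of 2.19 and a C7-O3 bond order of 1.54. C1-O3 stands at 73% of its change in bond order, and S8-C7 stands at 48% of its change in bond order. The two breaking bonds have made 61% of their change in bond order on average. The path has a single stage. The blind forecast that the transition state would be central does not hold: this is a late transition state.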